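The bonds of this step change in a ring of six reacting atoms at the saddle point, and the reaction as drawn is `NC1[CH2:6][CH:4]1[OH:1].[H]/[N:7]=[CH:5]/C>>C[CH:5]([NH2:7])[CH2:6]C(N)[CH:4]=[O:1]`. A carbon-carbon bond forms, a hydrogen-nitrogen bond forms, a carbon-carbon bond breaks, a hydrogen-oxygen bond breaks, a carbon-oxygen single bond becomes a double bond and a carbon-nitrogen double bond becomes a single bond: this pattern the step shares with the other members of its class, steps that start from two molecules, all from a public data set, all recomputed at one level. Of a structure only the changing bonds, and which of them have an atom in common, decide on membership; 10 non-hydrogen atoms is the largest member's size.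

One molecule, `NC1[CH2:6][CH:4]1[OH:1]`, is a cyclopropane. C4 bears a hydroxyl group, O1 with its hydrogen H1, and one hydrogen of its own. C6 is the methylene carbon of the ring. The third ring carbon has no label, bears an amino group and is bonded to both C4 and C6. The other molecule, `[H]/[N:7]=[CH:5]/C`, is an imine: C5 carries a methyl group and one hydrogen and is double-bonded to N7, which carries one hydrogen.

H1 passes from O1 to N7: O1-H1 breaks and N7-H1 forms. C6-C4 breaks, which opens the three-membered ring, and C5-C6 forms, which joins the methylene carbon to the imine carbon. C4-O1 rises to a double bond, and C5-N7 drops to a single bond. The product, `C[CH:5]([NH2:7])[CH2:6]C(N)[CH:4]=[O:1]`, is an open chain. C4 is now an aldehyde carbon, bonded to the carbon with the amino group. C5 now bears a methyl group, one hydrogen, a new amino group built on N7, and the new bond to C6.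

Both barriers count from the separated molecules, at B3LYP-D3(BJ)/def2-SVP, with geometries and harmonic frequencies of that level, as ideal gases at 298.15 K and 1 atm each; in this class two molecules meet at the saddle point. A Gibbs free energy of activation adds to the electronic barrier the changes in zero-point energy, thermal enthalpy and, times minus the temperature, entropy. This step's barrier goes from 26.3 kcal/mol in electronic energy to 37.0 kcal/mol in free energy: by +10.7 kcal/mol. The entropy term alone comes to +11.9 kcal/mol: at the saddle point two molecules move as one unit, and free motion has turned into vibration. The class is counted over 129 steps: their median correction is +11.1 kcal/mol, and four in five of them fall between +9.9 kcal/mol and +12.4 kcal/mol; the step told here lies inside that range. A margin of 1.3 kcal/mol around the electronic barrier plus 11.1 kcal/mol took in at least four in five of these steps: keep it for a further step. Checked on this step itself: 37.4 kcal/mol from the rule, 37.0 kcal/mol from the calculation, a distance of 0.4 kcal/mol, inside the margin. B3LYP-D3(BJ)/def2-SVP puts this step's electronic barrier too low: on the same geometries ωB97M-V/def2-TZVP gives 35.6 kcal/mol.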